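`C[C@H:6]([CH3:5])[Se@:4](c1ccc(Cl)cc1)=[O:7]`

Selenium Se4 bears the oxygen O7, a para-chlorophenyl ring and an isopropyl group attached through C6. C5 is one of the two methyl carbons on C6, and it carries H5, which sits on the carbon next to the one bonded to selenium. The step as drawn is `C[C@H:6]([CH3:5])[Se@:4](c1ccc(Cl)cc1)=[O:7]>>C[CH:6]=[CH2:5].Clc1ccc([Se:4][OH:7])cc1`. As drawn, from left to right, this step is a selenoxide syn elimination. H5-O7 forms, H5-C5 and C6-Se4 break, C5-C6 rises to a double bond, and Se4-O7 drops to a single bond.

From the structures one would expect O7 to act as an internal base toward H5. The C6-Se4 bond should be weak and the polarized selenium-oxygen bond should accept the proton readily. The forecaster reasoned that the other methyl group on C6 would stabilize the developing double bond and slightly weaken C6-Se4. The forecaster judged that the para-chloro group would have only a small influence on the barrier. For the overall balance, the forecaster thought the selenoxide a high-energy species with a weak selenium-oxygen bond. The forecaster reasoned that a pi bond and an oxygen-hydrogen bond would be gained for a carbon-selenium bond and a carbon-hydrogen bond. A mildly downhill step in electronic energy was expected.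

The height of the saddle point is the first question. Unless something else is named, an energy here is an electronic energy at ωB97M-V/def2-TZVP on geometries from B3LYP-D3(BJ)/def2-SVP in the gas phase, and a barrier is counted from the reactant at its lowest located minimum. The calculation places the saddle point at a 25.8 kcal/mol barrier in electronic energy above the reactant at its lowest located minimum at ωB97M-V/def2-TZVP//B3LYP-D3(BJ)/def2-SVP in the gas phase. The blind forecast of 22.0 kcal/mol for the barrier in electronic energy above the reactant at its lowest located minimum at ωB97M-V/def2-TZVP//B3LYP-D3(BJ)/def2-SVP in the gas phase came out 3.8 kcal/mol too low.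

The minimum at the reactant end of the path serves as a second zero, with a 25.8 kcal/mol barrier in electronic energy above the minimum at the reactant end of the path at ωB97M-V/def2-TZVP//B3LYP-D3(BJ)/def2-SVP in the gas phase.

The next variable is the level of theory. With the saddle point and the minima on both sides kept as optimised at B3LYP-D3(BJ)/def2-SVP, the barrier in electronic energy above the reactant at its lowest located minimum in the gas phase comes to 17.5 kcal/mol at B3LYP-D3(BJ)/def2-SVP, 19.5 kcal/mol at B3LYP/6-31G(d), 20.3 kcal/mol at B3LYP-D3(BJ)/def2-TZVP, 22.1 kcal/mol at PBE0-D3(BJ)/def2-TZVP and 25.8 kcal/mol at ωB97M-V/def2-TZVP. Three comparisons sit behind that series. First, set against B3LYP-D3(BJ)/def2-SVP, B3LYP/6-31G(d)//B3LYP-D3(BJ)/def2-SVP raises the barrier, counted from the reactant at its lowest located minimum, by 2.0 kcal/mol, both in electronic energy in the gas phase. Second, set against B3LYP-D3(BJ)/def2-SVP, B3LYP-D3(BJ)/def2-TZVP//B3LYP-D3(BJ)/def2-SVP raises the barrier, counted from the reactant at its lowest located minimum, by 2.8 kcal/mol, both in electronic energy in the gas phase. Third, set against B3LYP-D3(BJ)/def2-SVP, PBE0-D3(BJ)/def2-TZVP//B3LYP-D3(BJ)/def2-SVP raises the barrier, counted from the reactant at its lowest located minimum, by 4.6 kcal/mol, both in electronic energy in the gas phase.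

Continuum media come last. Going from the gas phase to a conductor-like polarizable continuum model of acetonitrile at B3LYP-D3(BJ)/def2-SVP, in electronic energy, raises the barrier, counted from the reactant at its lowest located minimum, by 2.3 kcal/mol, and going from the gas phase to the SMD (solvation model based on density) continuum model of acetonitrile at B3LYP-D3(BJ)/def2-SVP, in electronic energy, raises the barrier, counted from the reactant at its lowest located minimum, by 1.9 kcal/mol. Going from the gas phase to a conductor-like polarizable continuum model of toluene at B3LYP-D3(BJ)/def2-SVP, in electronic energy, raises the barrier, counted from the reactant at its lowest located minimum, by 1.2 kcal/mol, and going from the gas phase to the SMD (solvation model based on density) continuum model of toluene at B3LYP-D3(BJ)/def2-SVP, in electronic energy, moves the barrier, counted from the reactant at its lowest located minimum, by 0.7 kcal/mol, which counts as about the same.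

What remains is where the step leads. The path closes with a reaction energy of -1.9 kcal/mol in electronic energy between the minima at the two ends of the path at ωB97M-V/def2-TZVP//B3LYP-D3(BJ)/def2-SVP in the gas phase. The geometry's own level has a reaction energy of -4.3 kcal/mol in electronic energy between the minima at the two ends of the path at B3LYP-D3(BJ)/def2-SVP in the gas phase. The separated products come with a reaction energy of 4.7 kcal/mol in electronic energy between the separate, relaxed molecules of the two sides at ωB97M-V/def2-TZVP//B3LYP-D3(BJ)/def2-SVP in the gas phase. The blind forecast of -6.0 kcal/mol for the reaction energy in electronic energy between the separate, relaxed molecules of the two sides at ωB97M-V/def2-TZVP//B3LYP-D3(BJ)/def2-SVP in the gas phase came out 10.7 kcal/mol too low.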